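Student: When someone quotes the barrier for this cycloaddition, which number do they mean?

Start with the drawn structures. The diene is `CO[c:3]1[cH:5][cH:4]o[cH:7]1`, a five-membered ring with one oxygen. Its reacting ends are C4 and C7, both joined to the ring oxygen. C3, next to C7, bears a methoxy group. The other molecule is `[CH2:6]=[CH:2]C(=O)NC`. Its C6 is a free methylene end, and C2 carries the N-methyl amide group. C4-C6 forms and C7-C2 forms. C4-C5 drops to a single bond, C3-C7 drops to a single bond, C6-C2 drops to a single bond, and C5-C3 rises to a double bond. The ring oxygen ends up as a bridge in `CNC(=O)[C@H]1C[C@H]2C=C(OC)[C@@H]1O2`. The reacting atoms form a ring of six at the transition state, which is endo, with the amide partner s-cis.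

A forecaster who saw the structures alone reasoned that the methoxy group should make the diene more reactive toward the amide-bearing alkene. It reasoned that this donation should be felt mainly at C7, and that C6 should be the electrophilic end of the alkene. The forecaster judged the pairing of C7 with C2 to be mismatched, and it expected that to add to the climb. It also expected a cost for giving up the stabilisation of the furan ring. For the reaction energy, the forecaster reasoned that trading two pi bonds for two sigma bonds should release energy, but that the lost ring stabilisation and the bicyclic frame should take some of it back.

Now a convention is needed: barriers are counted from the separated molecules; unless something else is named they are given in electronic energy, in the gas phase, at ωB97M-V/def2-TZVP//B3LYP-D3(BJ)/def2-SVP. For this saddle point the calculation finds a barrier of 13.8 kcal/mol in electronic energy above the separated molecules at ωB97M-V/def2-TZVP//B3LYP-D3(BJ)/def2-SVP in the gas phase. On the height of the climb, the blind forecast of 22.0 kcal/mol for the barrier in electronic energy above the separated molecules at ωB97M-V/def2-TZVP//B3LYP-D3(BJ)/def2-SVP in the gas phase lies 8.2 kcal/mol over the calculated value. Product against reactants comes out as a reaction energy of -21.3 kcal/mol in electronic energy between the separate, relaxed molecules of the two sides at ωB97M-V/def2-TZVP//B3LYP-D3(BJ)/def2-SVP in the gas phase. The blind forecast of -14.0 kcal/mol for the reaction energy in electronic energy between the separate, relaxed molecules of the two sides at ωB97M-V/def2-TZVP//B3LYP-D3(BJ)/def2-SVP in the gas phase lies 7.3 kcal/mol over the calculated value.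

The starting point of the count is the next thing to vary. The two partners form a complex, and from there the same saddle point shows a barrier of 19.9 kcal/mol in electronic energy above the complex of the two partners at ωB97M-V/def2-TZVP//B3LYP-D3(BJ)/def2-SVP in the gas phase.

Then comes the level of theory, with the structures kept as they are: on the geometries optimised at B3LYP-D3(BJ)/def2-SVP, the saddle point's and those of the minima on both sides, the barrier in electronic energy above the separated molecules in the gas phase comes to 9.0 kcal/mol at B3LYP-D3(BJ)/def2-SVP, 19.0 kcal/mol at B3LYP/6-31G(d), 8.7 kcal/mol at B3LYP-D3(BJ)/6-31G(d), 16.1 kcal/mol at ωB97X-D/def2-TZVP and 13.8 kcal/mol at ωB97M-V/def2-TZVP. Taking the shifts one at a time, set against B3LYP-D3(BJ)/def2-SVP, B3LYP/6-31G(d)//B3LYP-D3(BJ)/def2-SVP raises the barrier, counted from the separated molecules, by 10.0 kcal/mol, both in electronic energy in the gas phase. Next, set against B3LYP-D3(BJ)/def2-SVP, B3LYP-D3(BJ)/6-31G(d)//B3LYP-D3(BJ)/def2-SVP moves the barrier, counted from the separated molecules, by 0.3 kcal/mol, which counts as about the same, both in electronic energy in the gas phase. Finally, set against B3LYP-D3(BJ)/def2-SVP, ωB97X-D/def2-TZVP//B3LYP-D3(BJ)/def2-SVP raises the barrier, counted from the separated molecules, by 7.1 kcal/mol, both in electronic energy in the gas phase.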